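Start with what the two drawings show. The diene `Br[C:7]([CH:6]=[CH2:3])=[CH2:9]` carries a bromine on C7, one of its two inner carbons; C6 bears only hydrogen, and the two ends, C3 and C9, are plain methylene groups. The partner `O=C1OCC[C:1]1=[CH2:5]` is a five-membered lactone with a methylene group, C5, hanging outside the ring on C1. C1 sits next to the lactone carbonyl carbon and is also tied to a ring methylene, so it has no hydrogen of its own.

To reach `O=C1OCC[C@:1]12[CH2:9][C:7](Br)=[CH:6][CH2:3][CH2:5]2`, two bonds form: C3-C5 is a new bond, and C9-C1 is a new bond as well. Among the old double bonds, C3-C6 drops to a single bond, C7-C9 drops to a single bond and C5-C1 drops to a single bond, while C6-C7 rises to a double bond. C1 ends up shared between the lactone and a new cyclohexene, a spiro centre, and the bromine stays on the new double bond. At the saddle point the reacting atoms form a ring of six atoms, and the approach located is the endo one.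

How high is the barrier for this step, and how does the number depend on the level named beside it? For the bookkeeping, the level is B3LYP-D3(BJ)/def2-SVP in the gas phase and the energies are given in electronic energy, unless something else is named; a barrier is counted from the separated molecules. The saddle point and the minima on both sides were optimised at that level only; each other level re-evaluates the energy on those same structures.

The shifts come before the barriers. Taking the other small-basis level, in electronic energy in the gas phase, the change from B3LYP-D3(BJ)/def2-SVP to PBE0-D3(BJ)/def2-SVP//B3LYP-D3(BJ)/def2-SVP lowers the barrier, counted from the separated molecules, by 1.5 kcal/mol. Turning next to the level with the triple-zeta basis, in electronic energy in the gas phase, the change from B3LYP-D3(BJ)/def2-SVP to ωB97X-D/def2-TZVP//B3LYP-D3(BJ)/def2-SVP raises the barrier, counted from the separated molecules, by 7.7 kcal/mol.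

Now the barriers themselves, in that order of levels: keeping the structures of the saddle point and of the minima on both sides as B3LYP-D3(BJ)/def2-SVP gave them, the barrier in electronic energy above the separated molecules in the gas phase is 12.1 kcal/mol at B3LYP-D3(BJ)/def2-SVP, 10.6 kcal/mol at PBE0-D3(BJ)/def2-SVP and 19.8 kcal/mol at ωB97X-D/def2-TZVP.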